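Student: When these two molecules join into a ring, what happens to the bonds along the way, and where on the path does the top of the hill sit?

Tutor: Let us begin at the reactant end, with the two partners side by side and every bond still as drawn. The one partner is `COC(=O)[N-:4][N+:1](C)=[CH2:5]`. Its atom N1 carries a formal positive charge, a methyl group and a double bond to the methylene carbon C5. Next to N1 sits N4, which carries the formal negative charge and the methyl ester group. The other partner is `Br[C:8]#[CH:3]`, a triple bond with bromine on C8 and a hydrogen on C3.

The product is `COC(=O)[N:4]1[N:1](C)[CH2:5][C:8](Br)=[CH:3]1`, a ring of five atoms. Comparing the drawings tells us what has to happen. C5-C8 forms and N4-C3 forms, and these two close the ring. C5-N1 drops to a single bond. C8-C3, drawn triple at the start, is drawn double in the product. The formal charges on N1 and N4 are gone in the ring.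

That leaves the questions the drawings cannot answer. How high is the hill? Where on the path does its top lie? And how do the two new bonds stand relative to each other at that top?

Two conventions are needed to walk the path. For the bonds, by bond order is meant the Wiberg bond order in the IAO basis. For the heights, energies are given in electronic energy at B3LYP-D3(BJ)/def2-SVP in the gas phase, unless something else is named, and a barrier is counted from the complex of the two partners.

Now look at the two gaps that have to close, from C5 to C8 and from N4 to C3, near the start of the stretch. In the calculation, 2% into the stretch of the path in which the bonds change, the electronic energy at B3LYP-D3(BJ)/def2-SVP in the gas phase stands at 3.8 kcal/mol above the complex of the two partners; C5-C8 is 2.82 Å long (bond order 0.05), N4-C3 is 2.53 Å long (0.07).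

Next, the top itself. According to the computed path, the transition state comes at 32% of the stretch of the path in which the bonds change. At that place the same two gaps are what to look at: 32% into the stretch of the path in which the bonds change, the electronic energy at B3LYP-D3(BJ)/def2-SVP in the gas phase stands at 7.9 kcal/mol above the complex of the two partners; C5-C8 is 2.36 Å long (bond order 0.24), N4-C3 is 2.27 Å long (0.24). On your question of location, judged by how far the bond changes have come, the transition state is early. On the two new bonds there, C5-C8 and N4-C3 are about equally far along at the transition state.

Then move on beyond the top and look again at both gaps and at the energy. The optimised path has this: 49% into the stretch of the path in which the bonds change, the electronic energy at B3LYP-D3(BJ)/def2-SVP in the gas phase stands at 3.8 kcal/mol above the complex of the two partners; C5-C8 is 2.09 Å long (bond order 0.49), N4-C3 is 2.13 Å long (0.43). Each new bond also has its own midpoint: C5-C8 is half changed at 50% of the stretch of the path in which the bonds change, and N4-C3 is half changed at 58% of that stretch. As for the form of the whole event, along the path the bonds change in one stage.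

What remains is the height of the hill as a single figure. The path's own top corresponds to a barrier of 7.9 kcal/mol in electronic energy above the complex of the two partners at B3LYP-D3(BJ)/def2-SVP in the gas phase. Energies taken on the same geometries with the second method yield a barrier of 11.0 kcal/mol in electronic energy above the complex of the two partners at ωB97M-V/def2-TZVP//B3LYP-D3(BJ)/def2-SVP in the gas phase.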